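`O[CH2:7][CH:11]=[O:10].C[CH2:1][CH2:8][OH:4]`

I start where the forecaster started. The forecaster pictured a closed loop of reacting atoms in which two hydrogens move while a carbon-carbon bond is cut. It reasoned that nothing polar would push such a step along in the gas phase. The forecaster thought the hydroxyl group would be a poor giver of its hydrogen to an aldehyde oxygen. The forecaster judged the carbon-carbon bond of a plain alkyl chain to be strong, with no neighbouring group that would weaken it. It reasoned that the products would lie above the reactants in energy. From this the forecaster expected a very high barrier. It also expected a late transition state. The forecaster reasoned that H4 would then sit slightly past the midpoint toward O10, so that the forming bond would be the shorter of the two and the breaking one a little longer.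

Now I go through the structures myself. I name the molecules: partner A is `[O:10]=[CH:11][CH2:7]O`, which bears H7, C7, O10 and C11, and partner B is `C[CH2:1][CH2:8][OH:4]`, which bears C1, O4, H4 and C8. I list the bonds. H7-C1 forms. O10-H4 forms. C7-H7 breaks. O4-H4 breaks. C8-C1 breaks. I trace the loop: H7, C1, C8, O4, H4, O10, C11, C7, and back to H7. That is a ring of eight atoms at the transition state. The products are `O/C=C\O`, `C=O` and `CC`.

How long are the two bonds to H4 at the saddle point? I take the forming one. The optimised structure has O10-H4 at 1.42 Å at the transition state. On that distance, the forecast of 1.20 Å for O10-H4 came out 0.22 Å too short. I move to the other oxygen. This bond begins with O4-H4 at 0.98 Å at the reactant end of the path, and the saddle point shows O4-H4 at 1.06 Å at the transition state. The forecast of 1.25 Å for O4-H4 came out 0.19 Å too long.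

What about the other hydrogen and the carbon skeleton? I keep to the saddle point. There I find C7-H7 at 1.51 Å, H7-C1 at 1.40 Å and C8-C1 at 2.09 Å.

Lengths are one measure. How far has each bond come? I fix the convention: bond orders are Wiberg bond orders in the IAO basis and charges are IAO charges, at B3LYP-D3(BJ)/def2-SVP. For the carbon side, C7-H7 has made 59% of its change in bond order at the transition state, and C8-C1 has made 59% of its change in bond order. For the new bond to carbon, H7-C1 has made 45% of its change in bond order. For the oxygen side, O10-H4 has made 25% of its change in bond order, and O4-H4 has made 25% of its change in bond order. Over the whole set, on average the several forming and breaking bonds stand at 42% of their change in bond order. Where the saddle point lies on the path: the blind forecast that the transition state would be late does not hold: the saddle point is central.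

What moves in the imaginary mode? The saddle point has a single imaginary frequency of 1417i cm-1. In it, of the stretching of the several forming and breaking bonds in the imaginary mode, C7-H7 makes up 47%, and of the stretching of the several forming and breaking bonds in the imaginary mode, H7-C1 makes up 44%.

Now the energies. I need a convention before I commit: unless something else is named, an energy here is an electronic energy at M06-2X/def2-TZVP on geometries from B3LYP-D3(BJ)/def2-SVP in the gas phase, and a barrier is counted from the separated molecules. What does bending each molecule cost? In the calculation, the electronic distortion energy of partner B at B3LYP-D3(BJ)/def2-SVP in the gas phase, 67.9 kcal/mol, is larger than that of partner A, 36.0 kcal/mol. Against this stands an electronic interaction energy of -32.4 kcal/mol between the two distorted partners at the transition state at B3LYP-D3(BJ)/def2-SVP in the gas phase. The two sides of the reaction are separated by a reaction energy of 26.3 kcal/mol in electronic energy between the separate, relaxed molecules of the two sides at M06-2X/def2-TZVP//B3LYP-D3(BJ)/def2-SVP in the gas phase. The height is the remaining question. The climb comes out as an 80.5 kcal/mol barrier in electronic energy above the separated molecules at M06-2X/def2-TZVP//B3LYP-D3(BJ)/def2-SVP in the gas phase. As for the height, the blind forecast of 70.0 kcal/mol for the barrier in electronic energy above the separated molecules at M06-2X/def2-TZVP//B3LYP-D3(BJ)/def2-SVP in the gas phase came out 10.5 kcal/mol too low.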